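Structures to begin with: `c1coc([CH2:1][OH:8])n1.COC[C:4](C)=[O:6]>>c1coc([CH:1]=[O:8])n1.COC[C@@H:4](C)[OH:6]`. On the left, C1 is a methylene carbon carrying the hydroxyl oxygen O8, and it sits on the ring carbon flanked by the ring oxygen and the ring nitrogen. That ring has five members and is drawn alike on both sides. H1 is one of the two hydrogens on C1, and H8 is the hydroxyl hydrogen on O8. In the other molecule, C4 is the ketone carbon, double-bonded to O6, with a methyl group on one side and a methoxymethyl group on the other. As drawn, from left to right, this step is an uncatalysed transfer of two hydrogens from an alcohol to a carbonyl group.

Reading the two sides against each other: H1-C1 and O8-H8 break, H1-C4 and H8-O6 form. C1-O8 rises to a double bond and C4-O6 drops to a single bond. On the right, C1 is an aldehyde carbon, and C4 bears hydroxyl, hydrogen, methyl and methoxymethyl. Both hydrogens pass from one molecule to the other.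

Conventions for the rest of these notes: unless the sentence names something else, read every energy as electronic energy at B3LYP-D3(BJ)/def2-SVP in the gas phase and every barrier as measured from the complex of the two partners. Also, charges are IAO charges and bond orders are Wiberg bond orders in the IAO basis.

Three things to settle for myself: the place of the saddle point, its height, and the timing of the four bonds. Start with the place: where does the transition state lie? The transition state comes at 37% of the stretch of the path in which the bonds change. And how high does it stand? The calculation gives a barrier of 33.9 kcal/mol in electronic energy above the complex of the two partners at B3LYP-D3(BJ)/def2-SVP in the gas phase. Beside that goes a barrier of 39.9 kcal/mol in electronic energy above the complex of the two partners at ωB97M-V/def2-TZVP//B3LYP-D3(BJ)/def2-SVP in the gas phase.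

For the computed geometry, look at H1 and H8 and the atoms on either side of them: at 37% of the stretch of the path in which the bonds change, the electronic energy at B3LYP-D3(BJ)/def2-SVP in the gas phase is 33.9 kcal/mol above the complex of the two partners, with H1-C4 at 1.35 Å (bond order 0.44), H8-O6 at 1.17 Å (0.46), H1-C1 at 1.35 Å (0.46), O8-H8 at 1.22 Å (0.41). How far have the bonds come there, going by their orders? The four forming and breaking bonds have made 49% of their change in bond order at the transition state, on average: by that measure (under 40% early, over 60% late) it is central; where it lies on the way, in per cent of the stretch, is another measure. Do the four stand level with each other at that point? H1-C4, H8-O6, H1-C1 and O8-H8 are about equally far along at the transition state. And the two bonds that break, H1-C1 and O8-H8: do they change together or one after the other? Along the path H1-C1 and O8-H8 change together.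

The same two hydrogens once more, on the computed path: at 96% of the stretch of the path in which the bonds change, the electronic energy at B3LYP-D3(BJ)/def2-SVP in the gas phase is 15.9 kcal/mol above the complex of the two partners, with H1-C4 at 1.11 Å (bond order 0.86), H8-O6 at 0.98 Å (0.79), H1-C1 at 1.88 Å (0.06), O8-H8 at 1.77 Å (0.08). From the point at 96% of that stretch the energy has 6.9 kcal/mol yet to fall to the minimum at the product end of the path. The step has a reaction energy that comes to 9.0 kcal/mol in electronic energy between the minima at the two ends of the path at B3LYP-D3(BJ)/def2-SVP in the gas phase.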